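`Br[C:6](/[CH:7]=[CH:1]\[CH:9]=[CH2:5])=[CH2:2]`

C5-C2 forms between the two methylene ends of the chain, and it is the one new bond of this step. At the C2 end of the chain, C6-C2 drops to a single bond and C7-C6 rises to a double bond. In the middle of the chain, C1-C7 drops to a single bond and C9-C1 rises to a double bond. At the C5 end, C5-C9 drops to a single bond. No atom leaves and none is added, so the starting material and the product are isomers. In labelled form the reaction is `Br[C:6](/[CH:7]=[CH:1]\[CH:9]=[CH2:5])=[CH2:2]>>Br[C:6]1=[CH:7][CH:1]=[CH:9][CH2:5][CH2:2]1`.

The reactant `C=C/C=C\C(=C)Br` is an open-chain triene of six carbon atoms, in which three double bonds alternate with two single bonds. With labels it is `Br[C:6](/[CH:7]=[CH:1]\[CH:9]=[CH2:5])=[CH2:2]`. Its chain runs C2, C6, C7, C1, C9, C5, and C6 and C9 stand cis across the central double bond. The one substituent on the chain is a bromine atom. It sits on C6, the atom next to the methylene end C2. C2 and C5 each carry two hydrogen atoms and no other group, while C7, C1 and C9 each carry one hydrogen atom.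

The product `BrC1=CC=CCC1` is a bromocyclohexadiene with a six-membered ring. With labels it is `Br[C:6]1=[CH:7][CH:1]=[CH:9][CH2:5][CH2:2]1`. Its ring runs C6, C7, C1, C9, C5, C2 and back to C6. The bromine atom stays on C6, which now stands in the ring as a carbon of a double bond, with C2 as its neighbour on one side and C7 on the other. C2 and C5 are now adjacent ring methylene groups. The ring atoms C7, C1 and C9 each keep their one hydrogen atom.

39 reactions that we have computed ourselves make up a card of this reaction's class: each, as drawn, a 6 pi electrocyclic ring closure, each with a path that joins its two ends; all of them start from a 2-substituted hexatriene. A barrier counts from the minimum at the reactant end of the path; all energies are electronic, at ωB97M-V/def2-TZVP//B3LYP-D3(BJ)/def2-SVP in the gas phase. On the card the middle eight tenths of the barriers run from 21.2 kcal/mol to 24.1 kcal/mol, around a median of 22.8 kcal/mol. The card's test on itself: each member is left out in turn and given the median of the others; the mean absolute error is 1.0 kcal/mol, and 90% of the estimates lie within two kcal/mol. For this reaction the estimate, the median of the other members, is 22.8 kcal/mol. The calculation gives a barrier of 23.8 kcal/mol. Against the card's middle eight tenths this barrier lies inside the span. At 1.0 kcal/mol too low, the estimate's miss is about as large as the card's mean error of 1.0 kcal/mol. At the saddle point, C5-C2 measures 2.27 Å to 2.29 Å in eight of ten of the card's reactions, 2.28 Å by the card's estimate and 2.28 Å in the calculation. The saddle point is central, judged by how far the bond changes have come.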